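`Brc1ccc(/[CH:7]=[S+:5]/[O-:4])cc1.FC(F)(F)[C:1]#[CH:3]`

Notes for later, this one read off the drawing. C7 carries one hydrogen and a bromophenyl ring, and it is drawn double to S5. S5 holds a formal plus charge, and O4, the only other atom on S5, holds a formal minus charge. In the other partner, C3 carries one hydrogen and C1 carries the trifluoromethyl group, and these two carbons share a triple bond. The step as drawn: `Brc1ccc(/[CH:7]=[S+:5]/[O-:4])cc1.FC(F)(F)[C:1]#[CH:3]>>FC(F)(F)[C:1]1=[CH:3][O:4][S:5][C@@H:7]1c1ccc(Br)cc1`.

The step drawn here, read from left to right, is a 1,3-dipolar cycloaddition of a sulfine (a thiocarbonyl oxide) to an alkyne.

Now compare the two sides atom by atom. C7-C1 is a new bond and O4-C3 is a new bond, so the chain of C7, S5 and O4 closes onto the two alkyne carbons and the product holds a five-membered ring. Going round it: C1, C3, O4, S5, C7. C3 keeps its hydrogen and C1 keeps the trifluoromethyl group, which puts the carbon with that group next to C7, the carbon with the bromophenyl ring. C7 is drawn with a defined configuration in the product. C7-S5 drops to a single bond. C1-C3 is drawn triple in the alkyne and double in the product. O4-S5 is drawn single on both sides. The formal charges on S5 and O4 are gone in the product. No bond is drawn as breaking outright.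

Now the conventions: what follows is electronic energy at B3LYP-D3(BJ)/def2-SVP in the gas phase wherever nothing else is named, with each barrier counted from the complex of the two partners. Also, the bond orders are of Wiberg's kind, in the IAO basis and the charges are IAO charges.

The two pairs of atoms to watch along the path are C7 with C1 and O4 with C3. 4% into the stretch of the path in which the bonds change, the electronic energy at B3LYP-D3(BJ)/def2-SVP in the gas phase stands at 6.9 kcal/mol above the complex of the two partners; C7-C1 is 2.69 Å long (bond order 0.06), O4-C3 is 2.42 Å long (0.09).

Where does the transition state lie? The transition state comes at 38% of the stretch of the path in which the bonds change.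

How high does it stand? This path has a barrier in electronic energy above the complex of the two partners at B3LYP-D3(BJ)/def2-SVP in the gas phase that comes to 13.6 kcal/mol. Beside it, the calculation also has a barrier in electronic energy above the complex of the two partners at ωB97M-V/def2-TZVP//B3LYP-D3(BJ)/def2-SVP in the gas phase that comes to 20.1 kcal/mol.

How far have the two forming bonds come at that point? The two forming bonds have made 28% of their change in bond order at the transition state, on average: by that measure (under 40% early, over 60% late) it is early; where it lies on the way, in per cent of the stretch, is another measure.

For the record, the path has a single stage.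

Back to C7-C1 and O4-C3 again, on the product side of the transition state. 49% into the stretch of the path in which the bonds change, the electronic energy at B3LYP-D3(BJ)/def2-SVP in the gas phase stands at 11.3 kcal/mol above the complex of the two partners; C7-C1 is 2.23 Å long (bond order 0.42), O4-C3 is 1.88 Å long (0.54).

The point at 49% of that stretch is not the path's end: its energy stands 72.3 kcal/mol above the minimum at the product end of the path. For the whole step the calculation has a -61.0 kcal/mol reaction energy in electronic energy between the minima at the two ends of the path at B3LYP-D3(BJ)/def2-SVP in the gas phase. Oxidised sulfur needs a larger basis than def2-SVP. B3LYP-D3(BJ)/def2-SVP puts this step's reaction energy too low: on the same geometries ωB97M-V/def2-TZVP gives -53.9 kcal/mol.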